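`CO[C:7]1=[C:5](Cl)[CH2:2][O:1][C:8](=O)[CH2:3]1>>CO[C:7]([C:5](Cl)=[CH2:2])=[CH2:3].O=[C:8]=[O:1]`

`CCC[C:7]1=[C:5](Cl)[CH2:2][O:1][C:8](=O)[CH2:3]1>>CCC[C:7]([C:5](Cl)=[CH2:2])=[CH2:3].O=[C:8]=[O:1]`

As drawn, from left to right, either reaction is a retro-hetero-Diels-Alder loss of carbon dioxide from a 3,6-dihydro-2-pyranone to a diene.

The single change between the two structures is the group on C7: a methoxy group, bonded through its oxygen, in the methoxy member, and an unbranched propyl group, bonded through a methylene carbon, in the propyl member. Each reactant is a six-membered cyclic ester with one ring oxygen. The ring runs from O1 to the carbonyl carbon C8, on to the methylene carbon C3, through the alkene carbons C7 and C5, and by way of the methylene carbon C2 back to O1. C5 carries a chlorine atom. In both reactions two ring bonds break, C3-C8 and C2-O1, and no new bond joins two atoms that were apart. Among the bonds that remain, C3-C7 and C5-C2 each rise to a double bond, O1-C8 rises to a double bond, and C7-C5 drops to a single bond. C7 belongs to neither breaking bond; it stands directly next to C3, one end of C3-C8, and two bonds from C2, one end of C2-O1. The products are carbon dioxide, built from C8, O1 and the carbonyl oxygen, and an open-chain diene with the carbon chain C3, C7, C5, C2, which keeps the chlorine atom and the group on C7.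

At 1.0 kcal/mol or less a gap counts as too close to call; every barrier below is an electronic energy in the gas phase; the energies at both levels rest on the geometries optimised at B3LYP-D3(BJ)/def2-SVP; the zero of both barriers is the reactant at its lowest located minimum. At B3LYP-D3(BJ)/def2-SVP the calculation gives 32.5 kcal/mol for the methoxy member and 40.2 kcal/mol for the propyl member, a gap of 7.7 kcal/mol with the methoxy member as the lower. At B3LYP-D3(BJ)/def2-TZVP, the methoxy member has a barrier of 28.6 kcal/mol and the propyl member one of 37.3 kcal/mol; the methoxy member's is the lower by 8.7 kcal/mol. With the change of level the methoxy member's barrier moves by -3.9 kcal/mol and the propyl member's by -2.9 kcal/mol; the gap, the propyl member's barrier less the methoxy member's, goes from +7.7 kcal/mol to +8.7 kcal/mol: a move of 1.0 kcal/mol. Among 387 counted pairs that 306 reactions of the class form, 3.0 kcal/mol is the median size of a barrier's move and 0.4 kcal/mol that of a gap's; eight of ten gaps move by 0.8 kcal/mol or less; among the 267 pairs with a called gap at B3LYP-D3(BJ)/def2-SVP the order is the same at B3LYP-D3(BJ)/def2-TZVP for 244, the other way round for none and too close to call for 23; this pair is one of those counted. Where a further pair of the class comes in, carry the gap over from B3LYP-D3(BJ)/def2-SVP to B3LYP-D3(BJ)/def2-TZVP unchanged and allow 0.8 kcal/mol, which covers eight cases of ten; against a gap's 0.4 kcal/mol, a barrier's own median move is 3.0 kcal/mol: twice as much or more; these numbers leave aside how near either level comes to the truth. This pair's gap moves by 1.0 kcal/mol, beyond the allowance of 0.8 kcal/mol; the order of the two holds, with the methoxy member the lower at B3LYP-D3(BJ)/def2-SVP as at B3LYP-D3(BJ)/def2-TZVP.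

How often such an estimate holds was counted on some computed cases of the class; for further cases it may hold less often.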